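In `Cl[C:1]1=[CH:6][CH2:4][C:2](=[O:8])[CH2:7]1>>[O+:8]#[C-:2].Cl[C:1]([CH:6]=[CH2:4])=[CH2:7]`, the bonds that have to break are C4-C2 and C7-C2. The step drawn here, read from left to right, is a cheletropic loss of carbon monoxide from a cyclic ketone to a diene. The reactant `[O:8]=[C:2]1[CH2:4][CH:6]=[C:1](Cl)[CH2:7]1` is a five-membered cyclic ketone. C2 is its carbonyl carbon, double-bonded to O8 and flanked by the two methylene carbons C4 and C7. C1 carries the chlorine, is bonded to C7 and is double-bonded to C6, which carries one hydrogen and is bonded to C4. On the right stand two molecules: carbon monoxide `[C-:2]#[O+:8]`, made of C2 and O8, and the open-chain diene `[CH2:4]=[CH:6][C:1](=[CH2:7])Cl`, with the chain C7, C1, C6, C4 and methylene ends at C7 and C4. Every bond on the right joins atoms already bonded in `[O:8]=[C:2]1[CH2:4][CH:6]=[C:1](Cl)[CH2:7]1`. C4-C6 rises to a double bond, and C1-C7 rises to a double bond. C6-C1 drops to a single bond. C2-O8, drawn double in the ring, is drawn triple in `[C-:2]#[O+:8]`, with a formal negative charge on C2 and a formal positive charge on O8. All energies are electronic energies in the gas phase; the two levels differ in how the energy is computed, not in the structures: the geometries are those of B3LYP-D3(BJ)/def2-SVP; reaction energies are differences between the separate, relaxed molecules of the two sides. From M06-2X/def2-TZVP to ωB97M-V/def2-TZVP this step's reaction energy goes from 22.6 kcal/mol to 24.0 kcal/mol: the reaction energy shifts by +1.4 kcal/mol. Over 454 counted steps of this class, the same change of level shifts the reaction energy by +1.8 kcal/mol in the median, by +1.0 kcal/mol to +2.6 kcal/mol in eight of ten; among those counted, this step lies inside that span. With a further step of this class in hand, its reaction energy at M06-2X/def2-TZVP plus 1.8 kcal/mol stands for the one at ωB97M-V/def2-TZVP; 0.8 kcal/mol is the margin (how far that span reaches from its median); such a margin covers the move from one level to the other and says nothing of the error left at the second. On this step: 22.6 kcal/mol plus 1.8 kcal/mol gives 24.4 kcal/mol; the calculation at ωB97M-V/def2-TZVP has 24.0 kcal/mol; the two values lie 0.4 kcal/mol apart, inside the margin.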